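A: Start with what is drawn. The reactant is `CS[c:11]1cc[c:7]([O:10][CH2:6][CH:4]=[CH2:9])[cH:3][cH:8]1`, a benzene ring with an allyloxy group on C7 and a methylthio group on C11, opposite C7 in the ring. C3 is the ring carbon next to C7 and carries a hydrogen. C8 sits between C3 and C11.

B: And the product?

A: `CS[C:11]1=[CH:8][C@@H:3]([CH2:9][CH:4]=[CH2:6])[C:7](=[O:10])C=C1`. The allyl group now hangs on C3, which has become a stereocentre, and O10 is a carbonyl oxygen on C7.

B: Then name the bonds.

A: C3-C9 forms and O10-C6 breaks. In the allyl part, C6-C4 rises to a double bond and C4-C9 drops to a single bond. C7-O10 rises to a double bond. The allyl group is thus attached through its other end, C9, while C6 becomes the terminal methylene.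

B: So the reacting atoms O10, C6, C4, C9, C3 and C7 close a loop. What about C8 and C11?

A: They lie outside it. The transition state has six of the labelled atoms in a ring, in a boat shape, and a changing bond lies outside that ring.

B: My questions, then. Where on the path does the transition state lie? Do C3-C9 and O10-C6 change together or one after the other? How high is the barrier?

A: Two conventions before any values. For the energies, barriers are counted from the minimum at the reactant end of the path; unless something else is named they are given in electronic energy, in the gas phase, at B3LYP-D3(BJ)/def2-SVP. For the bonds, bond orders are Wiberg bond orders in the IAO basis.

B: Fine. Begin at the reactant end and look at the distance from C9 to C3 and at the ether bond.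

A: In the calculation, 3% into the stretch of the path in which the bonds change, the electronic energy at B3LYP-D3(BJ)/def2-SVP in the gas phase stands at 15.2 kcal/mol above the minimum at the reactant end of the path; C3-C9 is 2.71 Å long (bond order 0.03), O10-C6 is 1.53 Å long (0.86).

B: Next, the sequence of the two bonds. Which one moves?

A: As for the sequence, along the path O10-C6 changes before C3-C9. To place it, O10-C6 is half changed at 35% of the stretch of the path in which the bonds change, whereas C3-C9 is half changed at 66% of that stretch.

B: And the top of the path, where is it?

A: On that scale the transition state lies at 55% of that stretch. There, at the transition state, C3-C9 is less advanced than O10-C6.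

B: How high is it?

A: The path itself has a barrier in electronic energy above the minimum at the reactant end of the path at B3LYP-D3(BJ)/def2-SVP in the gas phase that comes to 36.3 kcal/mol. A single-point energy on the same geometries yields a barrier in electronic energy above the minimum at the reactant end of the path at ωB97M-V/def2-TZVP//B3LYP-D3(BJ)/def2-SVP in the gas phase that comes to 43.8 kcal/mol.

B: Is there any intermediate stop between the two bond changes?

A: The computed profile settles that: the path has a single stage.

B: Then go past the top. I want to see what is left of the ether bond and how the new carbon-carbon contact stands on the product side.

A: Beyond the saddle point, 74% into the stretch of the path in which the bonds change, the electronic energy at B3LYP-D3(BJ)/def2-SVP in the gas phase stands at 33.1 kcal/mol above the minimum at the reactant end of the path; C3-C9 is 2.04 Å long (bond order 0.59), O10-C6 is 2.42 Å long (0.09).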